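At the reactant end of the path, before any bond has started to change, there are two neutral molecules, `CO` and `CC(C)=Nc1cccc(C#N)c1`. The whole step, with its reacting atoms labelled, is `[CH3:4][OH:6].C[C:7](C)=[N:9]c1cccc(C#N)c1>>[CH2:4]=[O:6].C[CH:7](C)[NH:9]c1cccc(C#N)c1`. The step drawn here, read from left to right, is an uncatalysed transfer of two hydrogens from an alcohol to an imine.

What is the alcohol here? It is methanol. C4 carries three hydrogens, H4 among them, and a single bond to O6. O6 carries H6. No carbon group sits on C4 or on O6: the reacting atoms of this molecule bear hydrogens alone.

What is the imine? Its reacting atoms are C7 and N9, joined by a double bond. C7 carries two methyl groups and no hydrogen. N9 carries a benzene ring and no hydrogen, and that ring has a cyano group at the meta position relative to N9.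

Which bonds break and which form? Two bonds break, H4-C4 and O6-H6. Two bonds form, H4-C7 and H6-N9. H4 therefore passes from carbon to carbon, from C4 to C7, and H6 passes from oxygen to nitrogen, from O6 to N9. Both hydrogens leave methanol and both arrive on the imine, one at each end of its double bond.

What happens to the bonds that join the heavy atoms? C4-O6 rises to a double bond. C7-N9 drops to a single bond. Carbon and oxygen stay joined in the one molecule, and carbon and nitrogen stay joined in the other.

What stands at the product end? It holds `[CH2:4]=[O:6]`, which is formaldehyde, and `C[CH:7](C)[NH:9]c1cccc(C#N)c1`, a secondary amine. C4 keeps its two remaining hydrogens and is doubly bonded to O6. C7 carries its two methyl groups and the former H4, and these make up an isopropyl group on nitrogen. N9 carries that isopropyl group, the ring and the former H6. The ring and its cyano group are drawn the same on both sides of the arrow.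

Energies are electronic, at B3LYP-D3(BJ)/def2-SVP in the gas phase, counted from the complex of the two partners; how far a bond has come means the share made of its change in Wiberg bond order between the path's two ends. 31.7 kcal/mol up to the saddle point, +0.8 kcal/mol from end to end of the path. The saddle point in numbers: H4-C7 1.52 Å (bond order 0.32), H6-N9 1.11 Å (bond order 0.65), H4-C4 1.27 Å (bond order 0.60) and O6-H6 1.44 Å (bond order 0.24).

At the saddle point the four forming and breaking bonds have come 54% of their way on the mean; its class, 38 steps computed alike, has a median of 52%, with eight of ten from 49% to 56%: this step lies inside that span. Cut in two at their median reaction energy, +2.2 kcal/mol, these steps part so: the less uphill half has its saddle points at a median of 50%, the other half at 53%: in this class the bonds have come less far at the saddle points of the less uphill steps; this step is of the less uphill half. Three classes, computed alike and ordered by their median reaction energies, each with that median and, behind it, the median of how far the bonds have come at its saddle points: a 1,3-dipolar cycloaddition of a nitrile ylide to an alkyne, 47 steps: -91.4 kcal/mol, 16%; a ring closure of an alpha-diazoimine to a 1,2,3-triazole, 69 steps: -21.5 kcal/mol, 20%; this step's class, 38 steps: +2.2 kcal/mol, 52%. A next step of this step's class has 4 points to allow for around the class's median: eight of ten or more of its steps keep within that; less far the less uphill that next step is.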